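A: Take `[c:1]1(ccc[c:3]([c:6]1-[c:8]1[n+:2]([O-:7])ccc2c(-c3ccc(F)cc3F)ccn[c:4]21)[F:5])F`, case A. From the difluorinated benzene ring at one end, a single bond reaches a fused pair of six-membered rings, each holding one ring nitrogen. N2 carries O7, and its neighbour C8 holds the bond C8-C6 to a second fluorinated benzene ring.

B: The source of energies and structures is a neural network potential named OrbMol v2.

A: Now `c1(O[C@@H]2CCc3c2c[cH:13][c:11](-[c:15]2[c:16](ccc([cH:12]2)OC)[F:10])[c:14]3F)cc([C@H](C2CC2)[C@H](C)C(O)=O)ccc1`, case B. Start at the carboxylic acid, on a chain bearing a methyl group and a cyclopropyl ring. The chain reaches a benzene ring, and an ether oxygen leads on to a five-membered ring. That ring is fused to the benzene ring holding C11, and C15-C11 joins this to a ring with a methoxy group.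

B: Both moving bonds join two six-membered aromatic rings, with fluorine on ring atoms beside them. They differ in the ring members: C8 sits in a ring with a nitrogen beside it, while C11 and C15 sit in all-carbon rings.

A: The step, each time, is a biaryl-type turn through the plane.

B: Which atoms flank the bond in the first drawing? Around C8-C6 of case A, C1 bears a fluorine, C3 bears a fluorine, N2 bears an N-oxide oxygen and C4 belongs to a fused ring.

A: And which pairs meet? At the transition state N2 of case A faces C3 and C4 faces C1.

B: How does the angle run? The twist about C8-C6 of case A goes from about 65° in the first minimum to 5° in the transition structure and to about 65° in the second minimum.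

A: The potential approximates ωB97M-V in def2-TZVPD.

B: Which contact stands out? At the transition state, where N2 of case A meets C3, O7···F5 is down to 2.35 Å.

A: Now the second drawing. Next to the axis of case B, C14 bears a fluorine, C13 bears a hydrogen, C16 bears a fluorine and C12 bears a hydrogen. Going through the plane brings C16 of case B past C13 and C12 past C14.

B: And its angle? In the first minimum the angle between the two ring planes of case B is about 50°, at the saddle point 0°, in the second minimum about 50°. Where C16 of case B passes C13, the nearest approach is F10···H13 at 1.97 Å.

A: Barriers start from the first minimum, in gas-phase electronic energy.

B: The computation yields a barrier of 32.9 kcal/mol for case A and a barrier of 5.9 kcal/mol for case B.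

A: One starting conformer of each molecule was followed.

B: Where do the ends lie? The end of case A lies at 0.1 kcal/mol against the start, which counts as level.

A: Each molecule has a single located transition state here, and others may exist.

B: The end minus the start of case B comes to 0.2 kcal/mol, and the two count as level.

A: Case B passes over a barrier 27.0 kcal/mol lower than that of case A.

B: Look back at the drawings: the methoxy group and the acid chain appear only in case B.

A: The molecules differ in more than the groups beside the axis.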